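Put these two molecules side by side, `Oc1ccc([C@H:6]2[CH:5]=[CH:8][CH2:9]2)cc1` and `CC(C)(C)O[C@H:6]1[CH:5]=[CH:8][CH2:9]1`. What do you see? Each holds a ring of four carbons with one double bond. Now the labels. C5 and C8 carry the double bond, C9 is a methylene, and C6 is the ring carbon that bears the one group that differs. In the first molecule that group is 4-hydroxyphenyl, joined to C6 through an aryl carbon; in the second it is tert-butoxy, joined to C6 through oxygen. Where does the step act? Read the product: C6-C9 breaks, C6-C5 rises to a double bond, C8-C9 rises to a double bond and C5-C8 drops to a single bond. You can see that the change sits directly on an atom that loses a bond.

We have a blind forecast to go by. The forecaster reasoned that a group on C6 could push electron density into the breaking bond as it stretched. It expected the tert-butoxy oxygen to do this strongly through a lone pair placed right for overlap. The 4-hydroxyphenyl group would donate only through its ring pi system, with weaker overlap. It thought the aryl ring would mainly help the emerging diene, later on the path. The forecaster concluded that the tert-butoxy ring would have the lower barrier, and it guessed how wide the gap would be.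

Unless something else is named, an energy here is an electronic energy at ωB97M-V/def2-TZVP on geometries from B3LYP-D3(BJ)/def2-SVP in the gas phase, and a barrier is counted from the reactant at its lowest located minimum. The blind forecast that the tert-butoxy member would have the lower barrier holds: the barrier in electronic energy above the reactant at its lowest located minimum at ωB97M-V/def2-TZVP//B3LYP-D3(BJ)/def2-SVP in the gas phase for the tert-butoxy member, 26.5 kcal/mol, is lower than that for the 4-hydroxyphenyl member, 30.6 kcal/mol. On the width of the gap, the blind forecast of 4.0 kcal/mol for the gap by which the tert-butoxy member would lie below the other, both barriers taken in electronic energy above the reactant at its lowest located minimum at ωB97M-V/def2-TZVP//B3LYP-D3(BJ)/def2-SVP in the gas phase, came out 0.1 kcal/mol too small, which counts as a hit.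

What does the swap on C6 do to the barrier? The barrier in electronic energy above the reactant at its lowest located minimum at ωB97M-V/def2-TZVP//B3LYP-D3(BJ)/def2-SVP in the gas phase of the 4-hydroxyphenyl member lies 4.1 kcal/mol above that of the tert-butoxy member. How much hangs on the method? The barrier in electronic energy above the reactant at its lowest located minimum at B3LYP-D3(BJ)/def2-SVP in the gas phase for the 4-hydroxyphenyl member, 26.5 kcal/mol, is higher than that for the tert-butoxy member, 23.4 kcal/mol.

Now go to the transition state of each member, and take the bonds in turn. Charges are IAO charges and bond orders are Wiberg bond orders in the IAO basis, at B3LYP-D3(BJ)/def2-SVP. The group stands on C6, and the bond to ask about is C6-C9. How long is it at the saddle point? C6-C9 at the transition state of the tert-butoxy member, 2.13 Å, and that bond at the transition state of the 4-hydroxyphenyl member, 2.15 Å, are about the same. And where on the path does each saddle point stand? The transition state is central in both members. Where does the step end? The reaction energy in electronic energy between the separate, relaxed molecules of the two sides at ωB97M-V/def2-TZVP//B3LYP-D3(BJ)/def2-SVP in the gas phase for the tert-butoxy member, -12.4 kcal/mol, and that for the 4-hydroxyphenyl member, -12.2 kcal/mol, are about the same.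

That leaves the charges, and here the two members are the contrast. Start with the carbon that bears the group: the charge on C6 at the transition state of the tert-butoxy member, 0.10 e, is more positive than that at the transition state of the 4-hydroxyphenyl member, -0.11 e. Then go to the other end of the breaking bond. The charge on C9 at the transition state of the 4-hydroxyphenyl member, -0.28 e, is more positive than that at the transition state of the tert-butoxy member, -0.33 e. Does the charge on C9 at the transition state go along with the barrier here? In this pair the lower barrier in electronic energy above the reactant at its lowest located minimum at ωB97M-V/def2-TZVP//B3LYP-D3(BJ)/def2-SVP in the gas phase goes with the more negative charge on C9 at the transition state.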